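The first thought on seeing these structures goes to the ring and the triple bond: `O=c1o[cH:7][cH:5][cH:6][c:1]1C(F)(F)F.FC(F)[C:3]#[CH:8]>>O=C1O[C@H:7]2[CH:5]=[CH:6][C@:1]1(C(F)(F)F)[CH:8]=[C:3]2C(F)F`. As drawn, from left to right, this step is a Diels-Alder reaction of a 2-pyrone with an alkyne. Partner A is `O=c1o[cH:7][cH:5][cH:6][c:1]1C(F)(F)F`, which bears C1, C5, C6 and C7, and partner B is `[CH:8]#[C:3]C(F)F`, which bears C3 and C8. The ring of partner A has six atoms, five of them carbon and one of them oxygen. That ring oxygen stands next to C7. C1 carries a trifluoromethyl group and sits beside the ring carbonyl. C3 carries a difluoromethyl group, and C8 is the end of the alkyne with its hydrogen. In the drawing two bonds form, C1-C8 and C7-C3. The product has a double bond between C5 and C6 and another between C8 and C3, while C1-C6 and C5-C7 are single bonds there. The ester link now bridges C1 and C7.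

The forecaster reasoned that the ring would serve as the four-carbon part through its ends C7 and C1. It thought that the ring would give up its delocalization on the way, and that this should raise the cost of the step. The forecaster argued that the fluorinated groups would leave both partners electron-poor, and that two such partners would match poorly in their frontier orbitals. It concluded that both points should push the barrier up. The forecaster mistakenly reasoned that C7 would act as the nucleophilic end of the ring because the oxygen beside it should make it an enol-ether carbon; in fact that oxygen donates to C5 and C1, and C7 is the electrophilic end. It expected C3 to be the alkyne carbon activated by the difluoromethyl group, probably wrongly, as such a group usually activates the far carbon, C8, toward a nucleophile; on these premises it expected C7-C3 to be the shorter forming bond. The forecaster thought that C1 would be the reluctant end because it should become a quaternary center, and that C1-C8 would be the longer forming bond. The forecaster assumed that both bonds would still be long at the transition state, with the ring carbons only partly pyramidalized. It expected the transition state to stand in the middle of the path.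

Now the optimised structure. It has C1-C8 at 2.28 Å at the transition state. The forecast of 2.40 Å for C1-C8 was 0.12 Å too long, which counts as a hit. The other new bond shows up as C7-C3 at 2.18 Å. The forecast of 2.17 Å for C7-C3 was 0.01 Å too short, which counts as a hit. C1-C8 at the transition state, 2.28 Å, is longer than C7-C3, 2.18 Å. For scale, the finished product carries C1-C8 at 1.53 Å at the product end of the path and C7-C3 at 1.52 Å.

Energies come next. Barriers are counted from the complex of the two partners; unless something else is named they are given in electronic energy, in the gas phase, at M06-2X/def2-TZVP//B3LYP-D3(BJ)/def2-SVP. Each partner can be read on its own to begin with. Partner A has the HOMO of partner A at -7.3 eV at B3LYP-D3(BJ)/def2-SVP and the LUMO of partner A at -2.5 eV at B3LYP-D3(BJ)/def2-SVP. Partner B has the HOMO of partner B at -8.5 eV at B3LYP-D3(BJ)/def2-SVP and the LUMO of partner B at -0.1 eV at B3LYP-D3(BJ)/def2-SVP. The gap from the HOMO of partner A to the LUMO of partner B at B3LYP-D3(BJ)/def2-SVP, 7.2 eV, is larger than the gap from the HOMO of partner B to the LUMO of partner A at B3LYP-D3(BJ)/def2-SVP, 6.0 eV.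

Then comes the bill for bending both molecules into their working shapes. The electronic distortion energy of partner A at B3LYP-D3(BJ)/def2-SVP in the gas phase, 19.4 kcal/mol, is larger than that of partner B, 12.8 kcal/mol. The 19.4 kcal/mol of electronic energy to distort partner A, the 12.8 kcal/mol of electronic energy to distort partner B and the electronic interaction energy of -17.3 kcal/mol between them add up to the barrier of 14.9 kcal/mol in electronic energy above the separated molecules at B3LYP-D3(BJ)/def2-SVP in the gas phase. Over the whole step the calculation arrives at a reaction energy of -34.9 kcal/mol in electronic energy between the minima at the two ends of the path at M06-2X/def2-TZVP//B3LYP-D3(BJ)/def2-SVP in the gas phase. The climb itself comes out as a 25.0 kcal/mol barrier in electronic energy above the complex of the two partners at M06-2X/def2-TZVP//B3LYP-D3(BJ)/def2-SVP in the gas phase. The blind forecast of 30.0 kcal/mol for the barrier in electronic energy above the complex of the two partners at M06-2X/def2-TZVP//B3LYP-D3(BJ)/def2-SVP in the gas phase was 5.0 kcal/mol too high.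

What remains is the state of the bonds at the saddle point. Charges are IAO charges and bond orders are Wiberg bond orders in the IAO basis, at B3LYP-D3(BJ)/def2-SVP. The bond order of C1-C8 at the transition state, 0.31, and that of C7-C3, 0.34, are about the same. C1-C8 stands at 31% of its change in bond order at the transition state, and C7-C3 stands at 35% of its change in bond order. In the ring of partner A the calculation has a C6-C5 bond order of 1.46, a C1-C6 bond order of 1.37 and a C5-C7 bond order of 1.36. The alkyne part shows a C8-C3 bond order of 2.45. Between the partners, partner A has given up 0.03 e of charge at the transition state, and partner B has taken up 0.03 e of charge at the transition state. The path runs in one stage, with a synchronicity of 0.95 at the transition state. At the transition state, C7-C3 and C1-C8 are about equally far along. The two forming bonds have made 33% of their change in bond order on average at the transition state. On the look of the transition state, the blind forecast that the transition state would be central does not hold: this is an early transition state.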